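Student: In `[SH-:8].CC(C)C[S@@+:4](C)[CH3:3]>>[SH:8][CH3:3].CC(C)C[S:4]C`, how high is the barrier, and what does the transition state look like?

Tutor: Seeing only these structures, the forecaster reasoned that the anion would attack the methyl carbon C3 on the positively charged S4 and that a neutral sulfide would leave. As drawn, from left to right, this step is a bimolecular nucleophilic substitution at an onium salt by an anion. Partner A is `[SH-:8]`, which bears S8, and partner B is `CC(C)C[S+:4](C)[CH3:3]`, which bears C3 and S4.

Look at the drawing with that thought in mind. S4 carries three carbon groups: the methyl carbon C3, a second methyl group and an isobutyl group. The anion bears S8 and a negative charge. On the right of the arrow both molecules are neutral: C3 sits on S8, and S4 keeps its other two carbon groups. S8-C3 forms and C3-S4 breaks.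

Now follow the reasoning toward a barrier. The forecaster expected the sulfide to be an excellent leaving group because its departure would discharge the positive charge on S4. It reasoned that a soft anion would suit a soft methyl carbon. The forecaster assumed that the complex of the two partners would already hold the anion near C3. It concluded that the climb from that complex should be eased, since charge would be neutralised along the path and not created. The forecaster guessed one value for that barrier.

Then comes the transition state. The forecaster pictured C3 flanked by the two sulfur atoms. Both partial bonds would join sulfur to carbon, so the geometry should be close to symmetric. The forming bond was thought to be slightly the longer of the two, since the anion would be the more diffuse partner. The forecaster concluded that the transition state would be central.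

Now leave the drawing and turn to the optimised structures. The saddle point on this path has a single imaginary frequency of 501i cm-1. Along the path the bonds change in one stage.

Start with the breaking bond. The path opens with C3-S4 at 1.81 Å at the reactant end of the path, and the saddle point has C3-S4 at 2.29 Å at the transition state. The forecast of 2.30 Å for C3-S4 was 0.01 Å too long, which counts as a hit.

The new bond comes next, and the saddle point shows S8-C3 at 2.53 Å. The forecast of 2.45 Å for S8-C3 was 0.08 Å too short, which counts as a hit. The path closes with S8-C3 at 1.83 Å at the product end of the path. Across C3 the calculation has an angle S8-C3-S4 of 178° at the transition state.

Your second question needs one convention for the bonds. The charges are IAO charges and the bond orders are of Wiberg's kind, in the IAO basis, at B3LYP-D3(BJ)/ma-def2-SVP (with p functions on hydrogen). The saddle point carries an S8-C3 bond order of 0.43 at the transition state and a C3-S4 bond order of 0.51. How far have the two bonds come? S8-C3 has covered 42% of the way to its product bond order, and C3-S4 has covered 49% of the way to its product bond order. On average the two forming and breaking bonds stand at 46% of their change in bond order. The motion over the top can be read the same way: S8-C3 makes up 49% of the stretching of the two forming and breaking bonds in the imaginary mode, and C3-S4 makes up 51% of the stretching of the two forming and breaking bonds in the imaginary mode. The blind forecast that the transition state would be central holds: this is a central transition state.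

What passes between the two molecules at that point? Partner A has given up 0.36 e of charge at the transition state, and partner B has taken up 0.36 e of charge at the transition state.

Energies come next, and one convention covers them from here on: the setting, unless another is named: free energy (harmonic, 1 atm), M06-2X/def2-TZVP//B3LYP-D3(BJ)/ma-def2-SVP (with p functions on hydrogen), a conductor-like polarizable continuum model of acetonitrile, with a barrier measured from the complex of the two partners; the geometries were optimised in that medium too.

What does it cost to bring the two partners into this geometry? The 0.0 kcal/mol of electronic energy to distort partner A, the 24.8 kcal/mol of electronic energy to distort partner B and the electronic interaction energy of -11.5 kcal/mol between them add up to the barrier of 13.3 kcal/mol in electronic energy above the separated molecules at B3LYP-D3(BJ)/ma-def2-SVP (with p functions on hydrogen) in a conductor-like polarizable continuum model of acetonitrile.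

Seen across the whole path, there is a -18.1 kcal/mol reaction energy in free energy (harmonic, 1 atm) between the minima at the two ends of the path at M06-2X/def2-TZVP//B3LYP-D3(BJ)/ma-def2-SVP (with p functions on hydrogen) in a conductor-like polarizable continuum model of acetonitrile.

That leaves the question you opened with. For the step as drawn, the calculation gives a barrier that comes to 22.6 kcal/mol in free energy (harmonic, 1 atm) above the complex of the two partners at M06-2X/def2-TZVP//B3LYP-D3(BJ)/ma-def2-SVP (with p functions on hydrogen) in a conductor-like polarizable continuum model of acetonitrile. The blind forecast of 14.0 kcal/mol for the barrier in free energy (harmonic, 1 atm) above the complex of the two partners at M06-2X/def2-TZVP//B3LYP-D3(BJ)/ma-def2-SVP (with p functions on hydrogen) in a conductor-like polarizable continuum model of acetonitrile was 8.6 kcal/mol too low.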